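Which bonds have to be made and broken in `C1C[CH:1]1[CH2:4][OH:8]>>C1C[CH2:1]1.[O:8]=[CH2:4]`, with C1-H8, O8-H8, C4-C1 and O8-C4 all in play, and how far is the barrier of such a step corrected?

In this step, as in every member of its class, a carbon-hydrogen bond forms, a carbon-carbon bond breaks, a hydrogen-oxygen bond breaks and a carbon-oxygen single bond becomes a double bond; the members are steps that start from one molecule, all from two public data sets and recomputed here. Membership goes by the changing bonds and by which of them share an atom, not by what else the molecule bears; the largest member has 10 non-hydrogen atoms.

Let us go through the drawing from the left, patiently and label by label. The starting molecule, `C1C[CH:1]1[CH2:4][OH:8]`, is cyclopropylmethanol, a three-membered carbon ring with one side chain. C1 is the ring carbon that carries that chain: it is bonded to the two other ring carbons, to C4 and to one hydrogen. C4 is a methylene carbon, with two hydrogens of its own, and it joins C1 to O8. O8 is the hydroxyl oxygen, and its only bonds are to C4 and to H8. No formal charge stands anywhere in the drawing.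

Now the changes. C1-H8 is the new bond, and its hydrogen is the hydroxyl hydrogen, so O8-H8 breaks. C4-C1 breaks as well, which cuts the side chain from the ring. At the saddle point the reacting atoms form a ring of four atoms: C1, C4, O8 and H8. The right side holds two molecules: `C1C[CH2:1]1`, cyclopropane, in which C1 bears the former H8 where C4 stood, and `[CH2:4]=[O:8]`, formaldehyde, in which O8-C4 rises to a double bond.

The two barriers are taken from the minimum at the reactant end of the path; one level serves throughout, B3LYP-D3(BJ)/def2-SVP, for geometries and harmonic frequencies too; free energies are for an ideal gas at 1 atm, 298.15 K; in this class one molecule passes through the saddle point. Zero-point energy, thermal enthalpy and entropy all change on the way up; the first two changes, and minus the temperature times the third, make the electronic barrier a free energy of activation. This step's barrier goes from 86.0 kcal/mol in electronic energy to 80.0 kcal/mol in free energy: by -6.0 kcal/mol. The entropy term alone comes to -0.5 kcal/mol: a single molecule keeps its translation and nearly all its rotation on the way to the saddle point. Among 191 steps of this class the correction runs from -6.4 kcal/mol to -3.9 kcal/mol in four cases of five, with -5.2 kcal/mol as its median; the step told here lies inside that range. A margin of 1.3 kcal/mol around the electronic barrier less 5.2 kcal/mol took in at least four in five of these steps: keep it for a further step. The rule's answer for this step is 80.8 kcal/mol, the calculated barrier 80.0 kcal/mol; they part by 0.8 kcal/mol: inside the margin.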